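Look first at what the forecaster could see, and at what it could not. It had the structures, the bonds that change, the level and the medium. It had no length, no orbital energy and no barrier from the calculation. You start from the same drawing: `C=C[C:9]#[N+:2][O-:8].CN(C)[C:5]#[C:3]C>>C=C[c:9]1[n:2][o:8][c:3](C)[c:5]1N(C)C`.

As drawn, from left to right, this step is a 1,3-dipolar cycloaddition of a nitrile oxide to an alkyne.

Partner A is `C=C[C:9]#[N+:2][O-:8]`, which bears N2, O8 and C9, and partner B is `C[C:3]#[C:5]N(C)C`, which bears C3 and C5.

Read the labels with me. In partner A, C9 carries the vinyl group and a triple bond to N2, N2 bears the formal plus charge, and O8 bears the formal minus charge. In partner B, C5 carries the dimethylamino group, C3 carries the methyl group, and a triple bond joins the two. Which bonds must form? C9-C5 forms and O8-C3 forms. C9, N2, O8, C3 and C5 then make a ring of five atoms.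

What would you argue from that drawing alone? The forecaster reasoned that the dimethylamino group on C5 would push electron density onto C3. It reasoned that the methyl group on C3 would add a little more push. It thought that the vinyl group on C9 would lower the empty orbital of partner A and make C9 a better electrophile. The forecaster judged that joining C9 to C5 would be a mismatched pairing, with the electrophilic end meeting the less nucleophilic alkyne carbon. The forecaster argued that this mismatch should push the barrier up. It also thought that the high-lying filled orbital of partner B should keep the step reasonably easy. The forecaster concluded that its barrier above the complex would have to weigh these two opposing pulls.

And the geometry? The forecaster reasoned that the strong polarity should make the transition state clearly asynchronous. It expected C9-C5 to be the tighter of the two forming bonds, and it expected O8-C3 to be much looser. Where on the path would the saddle point lie? The forecaster reasoned that the product ring should make the step strongly exothermic. It concluded that both distances would stay long relative to the final bonds, and that the transition state would be early.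

Now turn to the calculation. The path runs in one stage, and the saddle point carries a single imaginary frequency of 458i cm-1.

Take the forming bonds one at a time. The optimised structure has C9-C5 at 2.30 Å at the transition state. The forecast of 2.15 Å for C9-C5 turned out 0.15 Å too short, which counts as a hit.

Now the other bond, where you find O8-C3 at 2.25 Å. The forecast of 2.55 Å for O8-C3 turned out 0.30 Å too long.

What do those distances face at the far end? In the finished ring, the two bonds come to C9-C5 at 1.44 Å at the product end of the path and O8-C3 at 1.34 Å.

You need one definition for what comes next: charges are IAO charges and bond orders are Wiberg bond orders in the IAO basis, at B3LYP-D3(BJ)/def2-SVP. So how far have the forming bonds come? The bond order of C9-C5 at the transition state, 0.26, and that of O8-C3, 0.22, are about the same. Inside the two partners, you can read a bond order of 1.42 for N2-O8 at the transition state, a bond order of 2.03 for C9-N2 and a bond order of 2.43 for C5-C3.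

Put that on a scale from start to finish. C9-C5 has covered 22% of the way to its product bond order, and O8-C3 has covered 19% of the way to its product bond order. By both length and bond order, the transition state is less asynchronous than the forecaster expected. The two forming bonds have made 21% of their change in bond order on average. What carries the motion across the saddle? C9-C5 makes up 62% of the stretching of the two forming bonds in the imaginary mode, and O8-C3 makes up 38% of the stretching of the two forming bonds in the imaginary mode.

On the look of the saddle point, the blind forecast that the transition state would be early holds: this is an early transition state.

Does charge pass between the partners on the way there? Partner B has given up 0.08 e of charge at the transition state, and partner A has taken up 0.08 e of charge at the transition state.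

That leaves the energies, and here is their convention: unless something else is named, an energy here is an electronic energy at ωB97M-V/def2-TZVP on geometries from B3LYP-D3(BJ)/def2-SVP in the gas phase and a barrier is counted from the complex of the two partners. What separates the two ends? The step comes with a reaction energy of -78.3 kcal/mol in electronic energy between the minima at the two ends of the path at ωB97M-V/def2-TZVP//B3LYP-D3(BJ)/def2-SVP in the gas phase.

Does the medium move the barrier? The barrier, counted from the complex of the two partners, moves by 0.9 kcal/mol on the way from the gas phase into a conductor-like polarizable continuum model of acetonitrile, at B3LYP-D3(BJ)/def2-SVP, in electronic energy: the two values count as about the same. With the other continuum model, the barrier, counted from the complex of the two partners, rises by 1.1 kcal/mol on the way from the gas phase into the SMD (solvation model based on density) continuum model of acetonitrile, at B3LYP-D3(BJ)/def2-SVP, in electronic energy.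

And how high is the climb itself? On the geometries optimised at B3LYP-D3(BJ)/def2-SVP, the saddle point's and those of the minima on both sides, the barrier in electronic energy above the complex of the two partners in the gas phase comes to 24.5 kcal/mol at B3LYP-D3(BJ)/def2-SVP, 25.6 kcal/mol at B3LYP-D3(BJ)/def2-TZVP, 27.9 kcal/mol at M06-2X/6-31G(d), 24.9 kcal/mol at PBE0-D3(BJ)/def2-SVP and 27.5 kcal/mol at ωB97M-V/def2-TZVP.

The blind forecast of 11.0 kcal/mol for the barrier in electronic energy above the complex of the two partners at ωB97M-V/def2-TZVP//B3LYP-D3(BJ)/def2-SVP in the gas phase turned out 16.5 kcal/mol too low.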